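Exam question: which bonds have to be made and which have to be broken, named by their atom labels, in `Clc1ccc([C:2]2=[CH:6][CH2:11][CH:7]=[CH:3][CH2:9]2)cc1>>Clc1ccc(-[c:2]2[cH:6][cH:11][cH:7][cH:3][cH:9]2)cc1.[H][H]`, and what does the calculation give for the barrier of this step?

As drawn, from left to right, this step is a loss of dihydrogen from a cyclohexa-1,4-diene to an arene.

H11-H9 is the one new bond, and H11-C11 and C9-H9 are the two that break. The reactant has a carbon ring with a chlorophenyl group on C2. Read round the ring from that carbon, the atoms are C2, C6, C11, C7, C3 and C9. As drawn, C6-C2 and C3-C7 are the two double bonds of the ring. C11 and C9 are its two methylene carbons, and they stand opposite each other in the ring. C11 lies between C6 and C7, and C9 lies between C3 and C2. Each of these two carbons bears two hydrogens: H11 is one of the pair on C11, and H9 is one of the pair on C9. C6, C7 and C3 each bear one hydrogen. C2 bears none, and its third neighbour is the first carbon of the chlorophenyl ring. The chlorine stands para to that carbon, and no bond of that ring changes. C11-C6, C11-C7, C2-C9 and C9-C3 are drawn as single bonds in the reactant and gain double-bond character. C6-C2 and C3-C7 give up part of their double-bond character. The products are a chlorobiphenyl, whose new benzene ring leaves C11 and C9 with one hydrogen each, and a free dihydrogen molecule made of H11 and H9.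

B3LYP-D3(BJ)/def2-SVP, gas phase, for energies, geometries and harmonic frequencies alike; in this class one molecule passes through the saddle point, and both barriers count from the reactant at its lowest located minimum. The energy that vibrations keep at absolute zero, the zero-point energy, differs between starting point and saddle point: that difference is added. The barrier goes from 46.0 kcal/mol in electronic energy to 41.4 kcal/mol with zero-point energy: by -4.6 kcal/mol. 74 reactions counted for the class: a median correction of -4.6 kcal/mol, four in five between -5.0 kcal/mol and -4.4 kcal/mol. What to try on a further reaction of the class: take off 4.6 kcal/mol, allow a margin of 0.4 kcal/mol; at least four cases in five stayed inside that. Here: 41.4 kcal/mol with the median correction, 41.4 kcal/mol by the calculation: 0.0 kcal/mol apart, inside the margin.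

How often such an estimate holds was counted on some computed cases of the class; for further cases it may hold less often.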